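`C[N-:9][N+:2]#[C:3]C(F)(F)F.COC(=O)O[CH:7]=[C:1](C)C>>COC(=O)O[C@H:7]1[N:9](C)[N:2]=[C:3](C(F)(F)F)[C:1]1(C)C`

`C[N-:9][N+:2]#[C:3]C(F)(F)F.C[C:1](C)=[CH:7]CC#N>>C[N:9]1[N:2]=[C:3](C(F)(F)F)[C:1](C)(C)[C@H:7]1CC#N`

The two reactions drawn here belong to one class: read from left to right, each is a 1,3-dipolar cycloaddition of a nitrile imine to an alkene.

Same in both: the nitrile imine, a chain of N9, N2 and C3, drawn with a minus charge on N9 and a plus charge on N2. A methyl group sits on N9 and a trifluoromethyl group on C3. The core of the alkene is also shared: C1 carries two methyl groups, C7 carries one hydrogen, and a double bond joins the two.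

Two bonds form, C3-C1 and N9-C7, and no bond breaks as drawn. C1-C7 drops to a single bond. C3-N2 is drawn triple in the nitrile imine and double in the product.

The one thing changed is the group on C7. In the methoxycarbonyloxy member, C7 is bonded to an oxygen, and that oxygen is bonded to a carbonyl carbon bearing a methoxy group. In the cyanomethyl member, C7 is bonded to a methylene carbon, and that carbon bears a cyano group. So in both members the varied group sits directly on a reacting atom, one that gains a bond to N9.

Each product is a neutral five-membered ring running C7, N9, N2, C3, C1 and back to C7. Its C1 is a ring carbon with two methyl groups, and its C7 holds the varied group.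

No structure is optimised anew for either level: the geometries are those of B3LYP-D3(BJ)/def2-SVP; electronic energy and the gas phase apply to every barrier here; two barriers that lie 1.0 kcal/mol or less apart count as too close to call; the two barriers have the same kind of zero: the separated molecules.

The methoxycarbonyloxy member comes to a barrier of 9.2 kcal/mol at M06-2X/def2-TZVP, the cyanomethyl member to one of 7.9 kcal/mol; the gap is 1.3 kcal/mol, and the lower barrier is the cyanomethyl member's.

The methoxycarbonyloxy member's barrier stands at 7.2 kcal/mol and the cyanomethyl member's at 6.2 kcal/mol at ωB97M-V/def2-TZVP; with 1.0 kcal/mol between the two, the barriers are too close to call.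

The barriers move by -2.0 kcal/mol for the methoxycarbonyloxy member and by -1.7 kcal/mol for the cyanomethyl member between M06-2X/def2-TZVP and ωB97M-V/def2-TZVP; the cyanomethyl member's barrier less the methoxycarbonyloxy member's makes a gap of -1.3 kcal/mol before the change and of -1.0 kcal/mol after, a move of 0.3 kcal/mol.

Taking the counted pairs of the class together, 113 pairs of 141 reactions, the same change of level moves a barrier by 1.5 kcal/mol in the median and a pair's gap by 0.2 kcal/mol, sizes without sign; eight of ten gaps move by 0.3 kcal/mol or less; the order that is called at M06-2X/def2-TZVP, in 80 pairs, stands at ωB97M-V/def2-TZVP in 79, is turned round in none and is too close to call in 1; the class's count takes in this pair too.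

Turning to a further pair of the class, the gap at ωB97M-V/def2-TZVP is usually found within 0.3 kcal/mol of the gap at M06-2X/def2-TZVP; the barriers themselves move at least twice as far: 1.5 kcal/mol in the median against 0.2 kcal/mol; the 0.3 kcal/mol comes from the spread of the gaps' moves and says nothing of the error of either level.

For this pair the gap's move is 0.3 kcal/mol: within the 0.3 kcal/mol that covers eight cases of ten; the cyanomethyl member has the lower barrier at M06-2X/def2-TZVP; at ωB97M-V/def2-TZVP the two are too close to call.

How often such an estimate holds was counted on some computed cases of the class; for further cases it may hold less often.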